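`[CH2:5]=[N+:6]=[N-:8].N#CC[C:2]#[CH:4]>>N#CC[C:2]1=[CH:4][N:8]=[N:6][CH2:5]1`

`CC(C)(C)[CH:5]=[N+:6]=[N-:8].N#CC[C:2]#[CH:4]>>CC(C)(C)[C@@H:5]1[N:6]=[N:8][CH:4]=[C:2]1CC#N`

Read from left to right, both reactions drawn here are of one class: each is a 1,3-dipolar cycloaddition of a diazo compound to an alkyne.

The single change between the two structures lies on C5: the hydrogen member carries two hydrogens there, the tert-butyl member one hydrogen and one tert-butyl group. C5 is the carbon end of the diazo compound, diazomethane in the hydrogen member and its tert-butyl derivative in the tert-butyl member, so the changed group stands directly on an atom that gains a bond. Each diazo compound is drawn as a chain of C5, N6 and N8, with a formal positive charge on N6 and a formal negative charge on N8. The partner is the same terminal alkyne in both members: C4 bears a hydrogen, and C2 bears a methylene group that carries the cyano group. Two bonds form, C5-C2 and N8-C4, and no bond is drawn as breaking. C5-N6 drops to a single bond. C2-C4 is triple in the alkyne and double in the product, and N6-N8 is drawn double on both sides. Each product is a five-membered ring of C5, N6, N8, C4 and C2, with the cyanomethyl chain on C2. C5 is a ring methylene in the hydrogen member's product and a stereocentre, drawn as one configuration, in the tert-butyl member's product.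

All barriers here are electronic energies in the gas phase; no structure is optimised anew for either level: the geometries are those of B3LYP-D3(BJ)/def2-SVP; gaps of 1.0 kcal/mol or less are left uncalled; a barrier means, for both members, the height above the separated molecules.

The hydrogen member comes to a barrier of 15.9 kcal/mol at M06-2X/def2-TZVP, the tert-butyl member to one of 14.0 kcal/mol, a gap of 1.9 kcal/mol with the tert-butyl member as the lower.

At ωB97M-V/def2-TZVP, the hydrogen member has a barrier of 14.8 kcal/mol and the tert-butyl member one of 12.6 kcal/mol; between the two lies a gap of 2.2 kcal/mol, the tert-butyl member being the lower.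

Going from M06-2X/def2-TZVP to ωB97M-V/def2-TZVP, the barrier of the hydrogen member moves by -1.1 kcal/mol, that of the tert-butyl member by -1.4 kcal/mol; taken as the tert-butyl member's barrier less the hydrogen member's, the gap is -1.9 kcal/mol at M06-2X/def2-TZVP and -2.2 kcal/mol at ωB97M-V/def2-TZVP, a move of 0.3 kcal/mol.

Across 412 counted pairs of 386 reactions in this class, by size, the median move is 1.7 kcal/mol for a barrier and 0.2 kcal/mol for a gap, and eight gaps of ten move by 0.5 kcal/mol or less; 314 of the pairs have a gap that is called at M06-2X/def2-TZVP: at ωB97M-V/def2-TZVP the order is kept in 297 of these, turned round in none and too close to call in 17; the count takes in this pair too.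

Where a further pair of the class comes in, the gap at M06-2X/def2-TZVP carries over to ωB97M-V/def2-TZVP as it is, within 0.5 kcal/mol in eight cases of ten; a barrier by itself moves by 1.7 kcal/mol in the median, at least twice as far as a gap (0.2 kcal/mol); the 0.5 kcal/mol comes from the spread of the gaps' moves and says nothing of the error of either level.

With 0.3 kcal/mol, the move of this pair's gap lies within the allowance of 0.5 kcal/mol; and the order stands: the lower barrier is the tert-butyl member's at M06-2X/def2-TZVP and at ωB97M-V/def2-TZVP.

How often such an estimate holds was counted on some computed cases of the class; for further cases it may hold less often.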